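Start with the bonds in this reaction, `C[S:7]Cc1c(F)c(F)c(F)c(F)c1F.C[CH2:4][Cl:3]>>C[S@+:7](Cc1c(F)c(F)c(F)c(F)c1F)[CH2:4]C.[Cl-:3]`: S7-C4 has to form and C4-Cl3 has to break. As drawn, from left to right, this step is a bimolecular alkylation of a sulfide by an alkyl halide to a sulfonium salt. Now look at the partners. S7 carries a methyl group and a methylene group, and that methylene group bears a benzene ring with five fluorine atoms. C4 is the methylene carbon of chloroethane, joined to a methyl group and to Cl3. On the right of the arrow, S7 has three carbon neighbours and a positive formal charge, and Cl3 stands alone as chloride. Two neutral molecules go in, and two ions come out.

What is open for you here? How high is the barrier of this step? And when you quote that barrier, which number do you mean, given that one saddle point can carry several?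

What follows is electronic energy at ωB97M-V/def2-TZVP on geometries from B3LYP-D3(BJ)/ma-def2-SVP (with p functions on hydrogen) in a conductor-like polarizable continuum model of acetonitrile wherever nothing else is named, with each barrier counted from the separated molecules; the geometries were optimised in that medium too. The saddle point has a barrier of 23.0 kcal/mol in electronic energy above the separated molecules at ωB97M-V/def2-TZVP//B3LYP-D3(BJ)/ma-def2-SVP (with p functions on hydrogen) in a conductor-like polarizable continuum model of acetonitrile.

Now walk through the kinds of energy, one at a time. What happens with zero-point energy? Counting it, you get a barrier of 22.8 kcal/mol in electronic energy with zero-point energy above the separated molecules at ωB97M-V/def2-TZVP//B3LYP-D3(BJ)/ma-def2-SVP (with p functions on hydrogen) in a conductor-like polarizable continuum model of acetonitrile. And enthalpy? Your next stop is a barrier of 23.2 kcal/mol in enthalpy above the separated molecules at ωB97M-V/def2-TZVP//B3LYP-D3(BJ)/ma-def2-SVP (with p functions on hydrogen) in a conductor-like polarizable continuum model of acetonitrile.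

The free energy of activation is the difference in free energy between the transition state and the separated starting molecules, at a chosen temperature and standard state. For this step you reach a barrier of 33.9 kcal/mol in free energy (harmonic, 1 atm) above the separated molecules at ωB97M-V/def2-TZVP//B3LYP-D3(BJ)/ma-def2-SVP (with p functions on hydrogen) in a conductor-like polarizable continuum model of acetonitrile. How do the low modes enter? Their treatment gives a barrier of 35.3 kcal/mol in free energy (low modes after Grimme, 1 atm) above the separated molecules at ωB97M-V/def2-TZVP//B3LYP-D3(BJ)/ma-def2-SVP (with p functions on hydrogen) in a conductor-like polarizable continuum model of acetonitrile. What about the standard state? The harmonic treatment now gives a barrier of 32.0 kcal/mol in free energy (harmonic, 1 M) above the separated molecules at ωB97M-V/def2-TZVP//B3LYP-D3(BJ)/ma-def2-SVP (with p functions on hydrogen) in a conductor-like polarizable continuum model of acetonitrile. The low-mode treatment gives a barrier of 33.4 kcal/mol in free energy (low modes after Grimme, 1 M) above the separated molecules at ωB97M-V/def2-TZVP//B3LYP-D3(BJ)/ma-def2-SVP (with p functions on hydrogen) in a conductor-like polarizable continuum model of acetonitrile.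

Now keep the structures as they are and change the method. With the saddle point and the minima on both sides kept as optimised at B3LYP-D3(BJ)/ma-def2-SVP (with p functions on hydrogen), the barrier in electronic energy above the separated molecules in a conductor-like polarizable continuum model of acetonitrile comes to 14.3 kcal/mol at B3LYP-D3(BJ)/ma-def2-SVP (with p functions on hydrogen), 16.8 kcal/mol at B3LYP-D3(BJ)/def2-TZVP, 23.8 kcal/mol at ωB97X-D/def2-TZVP and 23.0 kcal/mol at ωB97M-V/def2-TZVP.

What does the medium do to the barrier? Going from the gas phase to a conductor-like polarizable continuum model of dichloromethane at B3LYP-D3(BJ)/ma-def2-SVP (with p functions on hydrogen), both on the geometries optimised in a conductor-like polarizable continuum model of acetonitrile, in electronic energy, lowers the barrier, counted from the separated molecules, by 9.7 kcal/mol. Next, going from the gas phase to a conductor-like polarizable continuum model of acetonitrile at B3LYP-D3(BJ)/ma-def2-SVP (with p functions on hydrogen), both on the geometries optimised in a conductor-like polarizable continuum model of acetonitrile, in electronic energy, lowers the barrier, counted from the separated molecules, by 11.1 kcal/mol. Finally, going from the gas phase to a conductor-like polarizable continuum model of water at B3LYP-D3(BJ)/ma-def2-SVP (with p functions on hydrogen), both on the geometries optimised in a conductor-like polarizable continuum model of acetonitrile, in electronic energy, lowers the barrier, counted from the separated molecules, by 11.4 kcal/mol.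

Where does the step lead? The step has a reaction energy of -3.4 kcal/mol in electronic energy between the minima at the two ends of the path at B3LYP-D3(BJ)/ma-def2-SVP (with p functions on hydrogen) in a conductor-like polarizable continuum model of acetonitrile. The path shows a reaction energy of -0.8 kcal/mol in electronic energy between the minima at the two ends of the path at ωB97M-V/def2-TZVP//B3LYP-D3(BJ)/ma-def2-SVP (with p functions on hydrogen) in a conductor-like polarizable continuum model of acetonitrile.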